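`CO[c:7]1o[cH:6][cH:8][cH:3]1.O=C[C:1](Cl)=[CH2:4]`

I start with the ring. Six atoms take part: C7, C3, C8 and C6 from the furan `COc1ccco1`, C1 and C4 from the chloro enal `C=C(Cl)C=O`. I write the whole step out as `CO[c:7]1o[cH:6][cH:8][cH:3]1.O=C[C:1](Cl)=[CH2:4]>>CO[C@:7]12O[C@H:6]([CH:8]=[CH:3]1)[C@@:1](Cl)(C=O)[CH2:4]2`.

Now the bonds. C7-C4 forms. C6-C1 forms. C7-C3 drops to a single bond. C8-C6 drops to a single bond. C3-C8 rises to a double bond. C4-C1 drops to a single bond. C7 bears the methoxy group. C1 bears the chlorine and the aldehyde group. The product `CO[C@@:7]12[CH:3]=[CH:8][C@@H:6](O1)[C@@:1](Cl)(C=O)[CH2:4]2` is bicyclic, with the ring oxygen as the bridge between C7 and C6. The saddle point I look at is the exo one, with the enal s-cis.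

How high is the barrier? And which number do I mean when I say that word? I fix a convention before anything else: what follows is electronic energy at ωB97M-V/def2-TZVP on geometries from B3LYP-D3(BJ)/def2-SVP in the gas phase wherever nothing else is named, with each barrier counted from the separated molecules.

In that convention the calculation gives a 15.8 kcal/mol barrier in electronic energy above the separated molecules at ωB97M-V/def2-TZVP//B3LYP-D3(BJ)/def2-SVP in the gas phase. That is the bare number.

I go on through the kinds of energy. Zero-point energy comes next: going from electronic energy to electronic energy with zero-point energy at B3LYP-D3(BJ)/def2-SVP in the gas phase raises the barrier, counted from the separated molecules, by 1.1 kcal/mol. Then the enthalpy: going from electronic energy to enthalpy at B3LYP-D3(BJ)/def2-SVP in the gas phase moves the barrier, counted from the separated molecules, by 0.5 kcal/mol, which counts as about the same. Turning to the barrier itself, I find a 16.3 kcal/mol barrier in enthalpy above the separated molecules at ωB97M-V/def2-TZVP//B3LYP-D3(BJ)/def2-SVP in the gas phase.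

Now free energy. Here going from electronic energy to free energy (harmonic, 1 atm) at B3LYP-D3(BJ)/def2-SVP in the gas phase raises the barrier, counted from the separated molecules, by 14.7 kcal/mol. The same saddle point now stands at a 30.4 kcal/mol barrier in free energy (harmonic, 1 atm) above the separated molecules at ωB97M-V/def2-TZVP//B3LYP-D3(BJ)/def2-SVP in the gas phase.

What about the softest vibrations? In the treatment after Grimme each vibration's entropy is placed between that of a harmonic oscillator and that of a free rotor, nearer to the rotor the softer the vibration is, while zero-point energy and enthalpy stay harmonic. With it, the computed value is a 30.8 kcal/mol barrier in free energy (low modes after Grimme, 1 atm) above the separated molecules at ωB97M-V/def2-TZVP//B3LYP-D3(BJ)/def2-SVP in the gas phase.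

One choice is left in this line, the standard state. Changing it leads to a 28.9 kcal/mol barrier in free energy (low modes after Grimme, 1 M) above the separated molecules at ωB97M-V/def2-TZVP//B3LYP-D3(BJ)/def2-SVP in the gas phase.

Now the other question. From where do I count? Two molecules meet here, and I have two zeros to choose from. How far apart do these zeros lie? I take them side by side: counted from the complex of the two partners the barrier in electronic energy at B3LYP-D3(BJ)/def2-SVP in the gas phase is 8.6 kcal/mol higher than counted from the separated molecules. One caution: in a basis of this size each partner borrows the other's basis functions once the two are close, which lowers the complex and the transition state by a few kcal/mol against the separated molecules (basis-set superposition).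

One number is still missing. How high is the saddle point seen from the second zero? There the optimised structures yield a 20.6 kcal/mol barrier in electronic energy above the complex of the two partners at ωB97M-V/def2-TZVP//B3LYP-D3(BJ)/def2-SVP in the gas phase.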